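Start where the forecaster started. It could see the structures, the bonds that change, the level, the medium and the question, and it could see no number from the calculation. Here is the reaction as you would have met it: `O=C(c1ccc([C:3]#[N+:8][S-:5])cc1)C(F)(F)F.Br[C:2]#[CH:4]>>O=C(c1ccc(-[c:3]2[n:8][s:5][cH:4][c:2]2Br)cc1)C(F)(F)F`. The step drawn here, read from left to right, is a 1,3-dipolar cycloaddition of a nitrile sulfide to an alkyne. Now name the players: partner A is `O=C(c1ccc([C:3]#[N+:8][S-:5])cc1)C(F)(F)F`, which bears C3, S5 and N8, and partner B is `[CH:4]#[C:2]Br`, which bears C2 and C4.

Read the drawing with me. In partner A the chain runs from C3 through N8 to S5, and C3 carries the benzene ring with its trifluoroacetyl group. In partner B a triple bond joins C2, which carries the bromine, to C4, which carries the hydrogen. Two new bonds form, C3-C2 and S5-C4. The product carries a new five-membered ring.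

What can you say from that alone? The forecaster reasoned that closing this ring should release a great deal of energy. It expected an early transition state with both forming bonds still long. The forecaster reasoned that sulfur was a large atom with a long bond to carbon in the product. It expected S5-C4 to stay the longer of the two forming bonds at the transition state, and it guessed a distance for each. The forecaster judged the dipole to be reactive and rather unstable, and it guessed a value for the barrier above the complex of the two partners.

Now turn to the calculation. What kind of point are we looking at? The saddle point has a single imaginary frequency of 384i cm-1, and the path has a single stage.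

How long are the forming bonds there? Take the carbon pair: the optimised structure has C3-C2 at 2.39 Å at the transition state. The forecast of 2.25 Å for C3-C2 is 0.14 Å shorter than the calculated value and counts as a hit. At the sulfur end of the dipole you find S5-C4 at 2.67 Å. The forecast of 2.55 Å for S5-C4 is 0.12 Å shorter than the calculated value and counts as a hit. And where do these two bonds settle? You reach C3-C2 at 1.45 Å at the product end of the path and S5-C4 at 1.72 Å.

How far have they come at the saddle point? Here by bond order is meant the Wiberg bond order in the IAO basis, by charge the IAO charge, at B3LYP-D3(BJ)/def2-SVP. The structure shows a bond order of 0.20 for C3-C2 at the transition state and a bond order of 0.25 for S5-C4. The two triple bonds of the partners stand at a bond order of 2.18 for C3-N8 and a bond order of 2.59 for C2-C4. C3-C2 has covered 17% of the way to its product bond order, and S5-C4 has covered 20% of the way to its product bond order. The two forming bonds have made 19% of their change in bond order on average. The pair shows a synchronicity of 0.90 at the transition state. As for the position along the path, the blind forecast that the transition state would be early holds: the transition state is early.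

What happens to the charge on the dipole's two ends? Sulfur goes from a charge of -0.06 e on S5 at the reactant end of the path to a charge of 0.08 e on S5 at the transition state. The carbon end reads a charge of 0.12 e on C3 at the reactant end of the path and a charge of 0.12 e on C3 at the transition state.

And the frontier orbitals of the two partners? The gap from the HOMO of partner B to the LUMO of partner A at B3LYP-D3(BJ)/def2-SVP, 4.2 eV, is smaller than the gap from the HOMO of partner A to the LUMO of partner B at B3LYP-D3(BJ)/def2-SVP, 6.3 eV.

Now the energies, and here energies are given in electronic energy at ωB97M-V/def2-TZVP//B3LYP-D3(BJ)/def2-SVP in the gas phase, unless something else is named, and a barrier is counted from the complex of the two partners. The step as a whole carries a reaction energy of -86.1 kcal/mol in electronic energy between the minima at the two ends of the path at ωB97M-V/def2-TZVP//B3LYP-D3(BJ)/def2-SVP in the gas phase.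

What does it cost to pull the partners into their saddle-point shapes? The electronic distortion energy of partner B at B3LYP-D3(BJ)/def2-SVP in the gas phase, 10.7 kcal/mol, is smaller than that of partner A, 12.0 kcal/mol. Against that cost stands an electronic interaction energy of -14.9 kcal/mol between the two distorted partners at the transition state at B3LYP-D3(BJ)/def2-SVP in the gas phase.

So how high is the climb from the complex? With the saddle point and the minima on both sides kept as optimised at B3LYP-D3(BJ)/def2-SVP, the barrier in electronic energy above the complex of the two partners in the gas phase comes to 15.0 kcal/mol at B3LYP-D3(BJ)/def2-SVP, 17.6 kcal/mol at M06-2X/6-31G(d), 18.6 kcal/mol at M06-2X/def2-TZVP, 18.9 kcal/mol at ωB97X-D/def2-TZVP and 16.8 kcal/mol at ωB97M-V/def2-TZVP. The blind forecast of 11.0 kcal/mol for the barrier in electronic energy above the complex of the two partners at ωB97M-V/def2-TZVP//B3LYP-D3(BJ)/def2-SVP in the gas phase lies 5.8 kcal/mol under the calculated value.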